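`[CH2:6]=[S+:4][O-:2].C/[CH:8]=[CH:1]\c1cccc(C#N)c1>>C[C@@H:8]1[O:2][S:4][CH2:6][C@@H:1]1c1cccc(C#N)c1`

`[CH2:6]=[S+:4][O-:2].C/[CH:8]=[CH:1]\CO>>C[C@@H:8]1[O:2][S:4][CH2:6][C@@H:1]1CO`

The two reactions shown share their class: either one, taken from left to right as drawn, is a 1,3-dipolar cycloaddition of a sulfine (a thiocarbonyl oxide) to an alkene.

One group separates the two reactions: C1 of the alkene carries a 3-cyanophenyl group in the 3-cyanophenyl member and a hydroxymethyl group in the hydroxymethyl member. On the left-hand side of each reaction stand two molecules. One is the sulfine, in which the methylene carbon C6 is double-bonded to S4, and S4, with a positive formal charge, is bonded to O2, with a negative one. The other is the alkene, with a double bond between C1 and C8 and a methyl group on C8. On the right-hand side stands one neutral molecule, a ring of five atoms running O2, S4, C6, C1, C8 and back to O2. The right-hand side has two bonds that the left-hand side lacks: C6-C1 forms, and O2-C8 forms. C6-S4 drops to a single bond, and C1-C8 drops to a single bond. The formal charges on S4 and O2 are gone. In the 3-cyanophenyl member the group is attached through a carbon of its benzene ring, with the cyano group meta to that attachment. In the hydroxymethyl member it is attached through its own methylene carbon, which bears the hydroxyl group. On both sides the group stands directly on C1, an atom whose bonds change; on the right-hand side C1 is a ring atom bonded to C6 and C8.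

The four reaction energies are electronic energies, computed for the gas phase; two reaction energies within 1.0 kcal/mol of each other are too close to call; otherwise the more negative one is named as the lower; a reaction energy is, for both members, the difference between the separate, relaxed molecules of the two sides, left-hand side subtracted from right-hand side; at neither level is a structure relaxed again: reactants and products stand as optimised at B3LYP-D3(BJ)/def2-SVP.

The reaction energies at B3LYP-D3(BJ)/def2-SVP are -46.6 kcal/mol (the 3-cyanophenyl member) and -47.6 kcal/mol (the hydroxymethyl member); the two differ by 1.0 kcal/mol: too close to call.

The 3-cyanophenyl member has a reaction energy of -28.9 kcal/mol at B3LYP-D3(BJ)/def2-TZVP, the hydroxymethyl member one of -30.8 kcal/mol, so that the hydroxymethyl member lies 1.9 kcal/mol lower.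

Run the hydroxymethyl member's reaction forwards and the 3-cyanophenyl member's backwards, on paper: the energy of that exchange is the hydroxymethyl member's reaction energy less the 3-cyanophenyl member's.

Putting B3LYP-D3(BJ)/def2-TZVP in place of B3LYP-D3(BJ)/def2-SVP shifts the 3-cyanophenyl member's reaction energy by +17.7 kcal/mol and the hydroxymethyl member's by +16.8 kcal/mol; that takes the difference from -1.0 kcal/mol to -1.9 kcal/mol: a change of 0.9 kcal/mol.

For 495 counted pairs from 378 reactions of the class, the median shift of a reaction energy is 18.3 kcal/mol in size, the median change of a difference 0.6 kcal/mol; eight in ten differences change by 1.5 kcal/mol or less; a lower member can be named at B3LYP-D3(BJ)/def2-SVP in 384 pairs: at B3LYP-D3(BJ)/def2-TZVP the same member is lower in 339, the other in 2, and the call is too close in 43; this pair was itself counted for the class.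

If a pair is a new one of this class, take the difference as it stands at B3LYP-D3(BJ)/def2-SVP and use that value at B3LYP-D3(BJ)/def2-TZVP: eight pairs out of ten stay within 1.5 kcal/mol; in 339 of the 384 ranked pairs the lower member stays the same; for a single reaction energy the median shift is 18.3 kcal/mol: at least twice a difference's 0.6 kcal/mol; the counts compare one setting with the other and give no verdict on either level.

Held against that rule, this pair's difference changes by 0.9 kcal/mol, within the rule's 1.5 kcal/mol; and a ranking is possible at B3LYP-D3(BJ)/def2-TZVP (the hydroxymethyl member lower) but not at B3LYP-D3(BJ)/def2-SVP.

How often such an estimate holds was counted on some computed cases of the class; for further cases it may hold less often.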